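Notes to self on what the barrier means for this step. Start with what sits where in `N#Cc1cccc([N:1]=[N+:6]=[N-:8])c1.c1cc([C:3]#[CH:4])co1>>N#Cc1cccc(-[n:1]2[n:6][n:8][cH:4][c:3]2-c2ccoc2)c1`. N1 carries the aryl ring with its cyano group, N8 is the bare end of the azide, C3 carries the furan ring and C4 carries only a hydrogen. Two bonds form, N1-C3 and N8-C4. The product ring has five atoms, N1, N6, N8, C4 and C3, with the aryl ring and the furan ring on neighbouring atoms. The step drawn here, read from left to right, is a 1,3-dipolar cycloaddition of an azide to an alkyne.

The forecaster reasoned that the cyano group should lower the empty orbital of the azide and that the furan ring should raise the filled orbital of the alkyne. That match should give some acceleration. The forecaster reasoned that the azide must bend and the alkyne must distort from linearity, and that this should keep the addition slow. The forecaster expected a further cost from the aryl and furan rings standing close together. The forecaster expected the step to release energy because pi bonds are traded for single bonds and the triazole ring forms.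

Now the count. The setting, unless another is named: electronic energy, ωB97M-V/def2-TZVP//B3LYP-D3(BJ)/def2-SVP, the gas phase, with a barrier measured from the separated molecules. The calculation gives an 18.1 kcal/mol barrier at ωB97M-V/def2-TZVP//B3LYP-D3(BJ)/def2-SVP in the gas phase, in electronic energy, above the separated molecules. The blind forecast of 27.5 kcal/mol for the barrier in electronic energy above the separated molecules at ωB97M-V/def2-TZVP//B3LYP-D3(BJ)/def2-SVP in the gas phase was 9.4 kcal/mol too high.

The zero can move to the minimum at the reactant end of the path. The same saddle point then carries a 26.0 kcal/mol barrier at ωB97M-V/def2-TZVP//B3LYP-D3(BJ)/def2-SVP in the gas phase, in electronic energy, above the complex of the two partners.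

Next, the level of theory. On the geometries optimised at B3LYP-D3(BJ)/def2-SVP, the saddle point's and those of the minima on both sides, the barrier in electronic energy above the separated molecules in the gas phase comes to 11.5 kcal/mol at B3LYP-D3(BJ)/def2-SVP, 11.7 kcal/mol at PBE0-D3(BJ)/def2-SVP, 16.2 kcal/mol at ωB97X-D/def2-SVP and 18.1 kcal/mol at ωB97M-V/def2-TZVP. Two shifts are worth keeping for later. Going from B3LYP-D3(BJ)/def2-SVP to PBE0-D3(BJ)/def2-SVP//B3LYP-D3(BJ)/def2-SVP, in electronic energy in the gas phase, moves the barrier, counted from the separated molecules, by 0.2 kcal/mol: the two values count as about the same. Going from B3LYP-D3(BJ)/def2-SVP to ωB97X-D/def2-SVP//B3LYP-D3(BJ)/def2-SVP, in electronic energy in the gas phase, raises the barrier, counted from the separated molecules, by 4.7 kcal/mol.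

Now where the step leads. The step ends with a -62.1 kcal/mol reaction energy at ωB97M-V/def2-TZVP//B3LYP-D3(BJ)/def2-SVP in the gas phase, in electronic energy, between the minima at the two ends of the path. It also shows a -59.4 kcal/mol reaction energy at B3LYP-D3(BJ)/def2-SVP in the gas phase, in electronic energy, between the minima at the two ends of the path. It also carries a -70.8 kcal/mol reaction energy at ωB97M-V/def2-TZVP//B3LYP-D3(BJ)/def2-SVP in the gas phase, in electronic energy, between the separate, relaxed molecules of the two sides. The blind forecast of -56.0 kcal/mol for the reaction energy in electronic energy between the separate, relaxed molecules of the two sides at ωB97M-V/def2-TZVP//B3LYP-D3(BJ)/def2-SVP in the gas phase was 14.8 kcal/mol too high.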